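`CC(=O)[N-:8][N+:9](C)=[CH2:6].CC(=O)O[CH:4]=[CH2:7]`

The question is which bonds this step makes and what margin a further step of its class calls for. An acetyl group sits on N8 and a methyl group on N9 of the azomethine imine `CC(=O)[N-:8][N+:9](C)=[CH2:6]`, whose C6 is a methylene end, and an acetoxy group sits on C4 of the alkene `CC(=O)O[CH:4]=[CH2:7]`, whose C7 is the other methylene end. The product side holds one molecule, `CC(=O)O[C@H:4]1[CH2:6][N:9](C)[N:8](C(C)=O)[CH2:7]1`. The step drawn here, read from left to right, is a 1,3-dipolar cycloaddition of an azomethine imine to an alkene. In the azomethine imine, N8 carries the formal negative charge, N9 carries the formal positive charge, and a double bond joins N9 to C6. In the alkene, C4 carries one hydrogen beside its oxygen, and a double bond joins C4 to C7. On the product side, C6-C4 is a new bond and N8-C7 is a new bond. C6-N9 drops to a single bond, and C4-C7 drops to a single bond. Both nitrogens are formally neutral in the product. The product is a five-membered ring of three carbons and two nitrogens. Its atoms run C4, C6, N9, N8, C7 and back to C4. C4 is a stereocentre, drawn with one configuration. All energies are electronic energies in the gas phase; each reaction energy is taken between the separate, relaxed molecules of the two sides; only the level of the energy changes: the geometries are those of B3LYP-D3(BJ)/def2-SVP. This step's reaction energy is -47.9 kcal/mol at M06-2X/def2-TZVP and -50.6 kcal/mol at ωB97M-V/def2-TZVP; that is a shift of -2.7 kcal/mol. For this class (238 counted steps), the shift has its median at -2.9 kcal/mol; -3.4 kcal/mol to -2.3 kcal/mol holds eight of ten; this step, one of those counted, lies inside that span. With a further step of this class in hand, take 2.9 kcal/mol off the value at M06-2X/def2-TZVP, and the result estimates its reaction energy at ωB97M-V/def2-TZVP, allowing 0.6 kcal/mol (how far the span above reaches from its median); that margin is on the change of level alone. For this step the rule yields -47.9 kcal/mol less 2.9 kcal/mol, that is -50.8 kcal/mol, against -50.6 kcal/mol at ωB97M-V/def2-TZVP; the difference, 0.2 kcal/mol, is inside the margin.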